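Question: what barrier and what reaction energy does the step `Cl[C:4]1=[CH:3]C[CH:8]=[CH:5]1.C/[N:1]=[CH:9]/c1cc(F)cc(F)c1>>C[N:1]1[C@@H:3]2C[C@@H:8]([CH:5]=[C:4]2Cl)[C@@H:9]1c1cc(F)cc(F)c1` have at each of three levels of theory?

The ring in which the bonds change consists, at the saddle point, of the reacting atoms N1, C3, C4, C5, C8 and C9, six atoms in all, and the transition state is exo. As drawn, from left to right, this step is a hetero-Diels-Alder reaction of a diene with a heterodienophile. The diene `Cl[C:4]1=[CH:3]C[CH:8]=[CH:5]1` is drawn with double bonds at C4-C3 and C8-C5, joined through C5-C4. In it, C4 carries the chlorine, and a methylene carbon links C3 to C8. The heterodienophile `C/[N:1]=[CH:9]/c1cc(F)cc(F)c1` has its double bond at C9-N1, with a methyl group on N1 and a difluorophenyl group on C9. Two bonds form: C8-C9 and C3-N1. C9-N1 drops to a single bond, as do C8-C5 and C4-C3, and C5-C4 rises to a double bond. The chlorine stays on C4, and the methylene carbon becomes a bridge between C3 and C8 in the bicyclic product `CN1[C@@H]2C[C@@H](C=C2Cl)[C@@H]1c1cc(F)cc(F)c1`.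

The saddle point and the minima on both sides were optimised at B3LYP-D3(BJ)/def2-SVP, and each other level in this answer is a single point on those geometries. Three questions are open. How high is the barrier at the level of the geometries? What reaction energy belongs with it? And what do the two single-point levels give for these quantities?

Here the level is B3LYP-D3(BJ)/def2-SVP in the gas phase, energies are told in electronic energy and a barrier is measured from the separated molecules, save where something else is named. The calculation gives a 16.7 kcal/mol barrier at B3LYP-D3(BJ)/def2-SVP in the gas phase, in electronic energy, above the separated molecules. For the step as a whole it arrives at a -16.9 kcal/mol reaction energy at B3LYP-D3(BJ)/def2-SVP in the gas phase, in electronic energy, between the separate, relaxed molecules of the two sides.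

A single point with the basis set of the optimisation and another functional yields a 13.8 kcal/mol barrier at PBE0-D3(BJ)/def2-SVP//B3LYP-D3(BJ)/def2-SVP in the gas phase, in electronic energy, above the separated molecules. For the step as a whole it comes to a -26.5 kcal/mol reaction energy at PBE0-D3(BJ)/def2-SVP//B3LYP-D3(BJ)/def2-SVP in the gas phase, in electronic energy, between the separate, relaxed molecules of the two sides. From B3LYP-D3(BJ)/def2-SVP to PBE0-D3(BJ)/def2-SVP//B3LYP-D3(BJ)/def2-SVP the barrier, counted from the separated molecules, falls by 2.9 kcal/mol; both barriers are in electronic energy in the gas phase.

A single point with another functional and another basis set arrives at an 18.4 kcal/mol barrier at M06-2X/6-31G(d)//B3LYP-D3(BJ)/def2-SVP in the gas phase, in electronic energy, above the separated molecules. The step as a whole comes to a -21.6 kcal/mol reaction energy at M06-2X/6-31G(d)//B3LYP-D3(BJ)/def2-SVP in the gas phase, in electronic energy, between the separate, relaxed molecules of the two sides. From B3LYP-D3(BJ)/def2-SVP to M06-2X/6-31G(d)//B3LYP-D3(BJ)/def2-SVP the barrier, counted from the separated molecules, rises by 1.7 kcal/mol; both barriers are in electronic energy in the gas phase.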